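Bonds to sort out, reading `CCC[C:1](CCC)=[C:8]=O.[CH:6]#[CH:2]>>CCC[C:1]1(CCC)[C:8](=O)[CH:6]=[CH:2]1`: C1-C2 and C8-C6 have to be made, C1-C8 drops to a single bond, C6-C2 drops to a double bond, and no bond breaks outright. As drawn, from left to right, this step is a [2+2] cycloaddition of a ketene with an alkyne to a cyclobutenone.

The ketene is `CCC[C:1](CCC)=[C:8]=O`. C8 is the middle carbon of its run of two cumulated double bonds: it is double-bonded to C1 on one side and to the oxygen on the other, and it carries nothing else. C1 bears two propyl groups, identical straight chains of three carbons each, and these are its only substituents. The alkyne is `[CH:6]#[CH:2]`, ethyne itself: C6 and C2 are joined by the triple bond, and each carries one hydrogen and no other group. Its two carbons are equivalent as drawn; only the labels tell them apart. The labels fix the pairing: C8 joins C6, and C1 joins C2. Each ketene carbon takes one alkyne carbon, and the two new bonds close a loop through all four labelled carbons.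

The product is `CCC[C:1]1(CCC)[C:8](=O)[CH:6]=[CH:2]1`, with a new four-membered all-carbon ring, its atoms in the order C1, C8, C6, C2. C1 is now a saturated ring carbon bearing both propyl groups, C8 is a ring carbonyl carbon, and C6 and C2 each keep their hydrogen on the ring's one double bond. The carbon-oxygen double bond on C8 is drawn on both sides of the arrow, and the propyl chains stay as they were.

On geometries from B3LYP-D3(BJ)/def2-SVP throughout: electronic energies in the gas phase, with barriers from the separated molecules. At M06-2X/def2-TZVP this step's barrier is 34.2 kcal/mol, at ωB97M-V/def2-TZVP 33.6 kcal/mol: a move by -0.6 kcal/mol. For that change the class's median is -0.8 kcal/mol over 33 steps computed alike; eight of ten lie between -1.4 kcal/mol and +0.3 kcal/mol; this step lies inside that span. For a next step of this class computed alike: add the class's median to the barrier at M06-2X/def2-TZVP and allow for 1.1 kcal/mol: in eight of ten or more of these steps the sum lay that near the barrier at ωB97M-V/def2-TZVP. On this step itself 34.2 kcal/mol with the median added gives 33.4 kcal/mol, 0.2 kcal/mol from the 33.6 kcal/mol at ωB97M-V/def2-TZVP: within that allowance; without the median added the miss is 0.6 kcal/mol; this step is one of the 33 steps counted.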